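`CCOC(=O)C[N+:4]([B-:1](F)(F)[CH2:6][CH:9]=[CH2:2])=[CH2:3]`

A: One position varies in this series: the methylene carbon bonded to N4 outside the reacting atoms, which carries ethoxycarbonyl, 4-cyanophenyl, methoxymethyl, 2-furyl or propyl.

B: What does the step look like with one of them in place?

A: Take the ethoxycarbonyl member, `CCOC(=O)C[N+:4]([B-:1](F)(F)[CH2:6][CH:9]=[CH2:2])=[CH2:3]>>CCOC(=O)C[N:4]([B:1](F)F)[CH2:3][CH2:2][CH:9]=[CH2:6]`. Its reactant has a positive charge on N4 and a negative charge on B1. B1 bears two fluorines and a three-carbon chain running through C6 and C9 to C2, and C3 is a methylene end double-bonded to N4.

B: Which bonds change?

A: C2-C3 forms and C6-B1 breaks, and the reacting atoms form a ring of six atoms: B1, N4, C3, C2, C9 and C6. In the drawing, C9-C6 rises to a double bond, while C2-C9 and N4-C3 each drop to a single bond. All five members share these changes.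

B: Where does the varied group sit relative to that ring?

A: Outside it, on the methylene attached to N4. As drawn, none of the five groups is bonded to B1, C2 or C3.

B: How do you sort them from the drawings alone?

A: Into three sets. The 4-cyanophenyl and 2-furyl members put a ring on that methylene: six-membered with a cyano group in one, five-membered with an oxygen in the other. The ethoxycarbonyl member puts an ester carbonyl carbon there. The methoxymethyl and propyl members continue an open chain, and the methoxymethyl chain holds an ether oxygen.

B: How high is the climb in each?

A: Unless something else is named, barriers are counted from the reactant at its lowest located minimum and given in electronic energy, in the gas phase, at ωB97M-V/def2-TZVP//B3LYP-D3(BJ)/def2-SVP. In the calculation, in rising order of the barrier in electronic energy above the reactant at its lowest located minimum at ωB97M-V/def2-TZVP//B3LYP-D3(BJ)/def2-SVP in the gas phase: the 4-cyanophenyl member, 7.4 kcal/mol, and the ethoxycarbonyl member, 7.4 kcal/mol, about the same; the 2-furyl member, 8.6 kcal/mol, and the propyl member, 8.9 kcal/mol, and the methoxymethyl member, 9.5 kcal/mol, about the same.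

B: How wide is that spread?

A: The five members span a range of 2.1 kcal/mol between the lowest and the highest value of the barrier in electronic energy above the reactant at its lowest located minimum at ωB97M-V/def2-TZVP//B3LYP-D3(BJ)/def2-SVP in the gas phase in the series.

B: Now the reaction energies. How do they run across the five?

A: Computed across the members, in rising order of the reaction energy in electronic energy between the reactant and the product, each at its lowest located minimum at ωB97M-V/def2-TZVP//B3LYP-D3(BJ)/def2-SVP in the gas phase: the ethoxycarbonyl member, -26.8 kcal/mol, and the 4-cyanophenyl member, -26.7 kcal/mol, about the same; the 2-furyl member, -25.0 kcal/mol; the propyl member, -23.0 kcal/mol, and the methoxymethyl member, -22.8 kcal/mol, about the same.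

B: Does the reaction energy go along with the barrier here?

A: Among the five members, in every pair that differs in both, the lower barrier in electronic energy above the reactant at its lowest located minimum at ωB97M-V/def2-TZVP//B3LYP-D3(BJ)/def2-SVP in the gas phase goes with the lower reaction energy between the reactant and the product, each at its lowest located minimum.

B: Turn now to the transition state itself.

A: Bond orders are Wiberg bond orders in the IAO basis, at B3LYP-D3(BJ)/def2-SVP. In those terms, the transition state is early in all five members.

B: How do C2-C3 and C6-B1 stand in the ethoxycarbonyl member?

A: There, C2-C3 has made 40% of its change in bond order at the transition state of the ethoxycarbonyl member, and C6-B1 has made 27% of its change in bond order.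

B: And in the propyl member?

A: For that member, C2-C3 has made 43% of its change in bond order at the transition state of the propyl member, and C6-B1 has made 31% of its change in bond order.

B: What distance separates C2 and C3 in those two saddle points?

A: The optimised structures show C2-C3 measuring 2.12 Å at the transition state of the ethoxycarbonyl member and C2-C3 measuring 2.08 Å at the transition state of the propyl member.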